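The groups on and next to the reacting atoms can be read from the reaction as drawn, `CC[C:2](C)=[C:1]=O.C[C:6]1=[CH:4]C1>>CC[C@:2]1(C)[C:1](=O)[C@H:4]2C[C@@:6]12C`. As drawn, from left to right, this step is a [2+2] cycloaddition of a ketene with an alkene to a cyclobutanone. In the ketene, ethylmethylketene, C2 bears an ethyl group and a methyl group and is doubly bonded to C1, and C1 carries only its doubly bonded oxygen besides. The alkene partner is a cyclopropene, a three-membered carbon ring with one unlabelled methylene corner. Within that ring, C6 bears a methyl group, C4 bears one hydrogen, and C4-C6 is the double bond. The product is a bicyclic ketone in which a four-membered ring and a three-membered ring share one edge. On the product side C2-C6 and C1-C4 are new bonds. No bond breaks as drawn. C2-C1 drops to a single bond, and C4-C6 drops to a single bond and is the shared edge. The alkyl-bearing carbons C2 and C6 are neighbours in the product, while C4, with its hydrogen, is bonded to the carbonyl carbon C1. The product is drawn with a defined configuration at C2, C4 and C6. A reaction energy is the difference between the separate, relaxed molecules of the two sides; the comparison is of electronic energies in the gas phase; the geometries come from B3LYP-D3(BJ)/def2-SVP and stay the same at both levels. At B3LYP-D3(BJ)/def2-SVP this step's reaction energy is -53.4 kcal/mol; at B3LYP-D3(BJ)/def2-TZVP it is -46.5 kcal/mol: the reaction energy shifts by +6.9 kcal/mol. Among the 85 steps counted for this class, shifts run from +5.6 kcal/mol to +7.1 kcal/mol in eight cases of ten, with a median of +6.3 kcal/mol; this step is among those counted and lies inside that span. As to a further step of the class, the reaction energy at B3LYP-D3(BJ)/def2-TZVP is estimated as the one at B3LYP-D3(BJ)/def2-SVP plus 6.3 kcal/mol, allowing 0.8 kcal/mol, as far as that span reaches from the median; the margin tells how well the one level can stand in for the other in this class, not how accurate either is. On this step: -53.4 kcal/mol plus 6.3 kcal/mol gives -47.1 kcal/mol, where B3LYP-D3(BJ)/def2-TZVP gives -46.5 kcal/mol, a gap of 0.6 kcal/mol, inside the margin. This step's reaction energy is better taken from ωB97M-V/def2-TZVP, which on the same geometries gives -54.7 kcal/mol.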